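Question: for the step `[H]/N=C(/C)[N+:4](N)([O-:5])[CH2:2]C>>[H]/N=C(/C)[N:4](N)[O:5][CH2:2]C`, which bonds change, what does the transition state look like, and how high is the barrier?

Read the reactant `[H]/N=C(/C)[N+:4](N)([O-:5])[CH2:2]C` as drawn. N4 carries a formal positive charge and has four substituents: the oxygen O5 with its formal negative charge, an amino group, the imine carbon that also bears a methyl group, and the methylene carbon C2 of an ethyl group. In the product `[H]/N=C(/C)[N:4](N)[O:5][CH2:2]C` the ethyl group sits on oxygen, both formal charges are gone, and N4 and O5 are bonded as in the reactant. Two bonds change. C2-N4 breaks. C2-O5 forms. N4 and O5 are neighbours, so the reacting atoms C2, N4 and O5 make a ring of three atoms at the transition state.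

From the structures alone, the forecaster reasoned that a saturated carbon could not keep good overlap with both partners at once in so tight a triangle. It reasoned, mistakenly, that the amino group and the neighbouring imine carbon would spread the positive charge on N4 as the bond to carbon stretched, and it expected this to ease the cost somewhat; in fact the imine carbon is an electron acceptor, and N4 loses its formal charge by gaining a lone pair. The forecaster thought that both changing bonds would be stretched to comparable distances at the saddle point. Set against a normal single bond from carbon to oxygen, the new bond should then be the less developed of the two, so the breaking bond was expected to be further along.

The energies are electronic energies at B3LYP-D3/TZVP in the gas phase, each side as the set optimised it: the energies and the saddle point come from the RGD1 data set, which assigned the saddle point to this reaction with a trained classifier and reports no path followed from it at a DFT level. Ours are the bond orders (Wiberg, IAO basis) and the IAO charges, at B3LYP-D3(BJ)/def2-SVP on the set's geometries.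

The optimised saddle point has C2-O5 at 1.99 Å and C2-N4 at 1.92 Å at the transition state. For the new bond, the forecast of 2.05 Å for C2-O5 came out 0.06 Å too long, which counts as a hit. As to the bond being given up, the forecast of 2.00 Å for C2-N4 came out 0.08 Å too long, which counts as a hit. The bond orders there are a bond order of 0.42 for C2-N4 and a bond order of 0.35 for C2-O5. Comparing the two bonds: the forecast that C2-N4 would be further along than C2-O5 at the transition state holds: at the transition state, C2-O5 is less advanced than C2-N4; by the shares of their change, 54% for C2-N4 and 32% for C2-O5. On the position of the saddle point between the two sides, the transition state is central.

Now the energies. The calculation finds a 55.4 kcal/mol barrier above the reactant. The blind forecast of 37.0 kcal/mol for the barrier came out 18.4 kcal/mol too low. Setting the two sides against each other yields a reaction energy of -13.4 kcal/mol. The way back faces a reverse barrier of 68.8 kcal/mol above the product.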